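`CC/[CH:8]=[N+:9](/C)[O-:2].FC(F)(F)C[C:7]#[CH:3]>>CC[C@H:8]1[N:9](C)[O:2][C:7](CC(F)(F)F)=[CH:3]1`

`C=C/[CH:8]=[N+:9](/C)[O-:2].FC(F)(F)C[C:7]#[CH:3]>>C=C[C@H:8]1[N:9](C)[O:2][C:7](CC(F)(F)F)=[CH:3]1`

One class holds both reactions shown: taken from left to right as drawn, either one is a 1,3-dipolar cycloaddition of a nitrone to an alkyne.

The ethyl member and the vinyl member have the same alkyne on the left-hand side: a terminal triple bond between C7 and C3, with hydrogen on C3 and, on C7, a methylene carrying a trifluoromethyl group. Beside it in each stands a nitrone in which C8 is doubly bonded to N9, N9 bears a methyl group and a formal positive charge, and O2 bears a formal negative charge. On the right-hand side each member has one neutral molecule with a five-membered ring of C8, N9, O2, C7 and C3. Two bonds are new there, C8-C3 and O2-C7, and these close the ring. No bond between labelled atoms is gone outright. C8-N9 drops to a single bond, C3-C7 is a double bond on the right-hand side, and the formal charges on N9 and O2 are gone. The one group that is changed is the substituent on C8: an ethyl group in the ethyl member, a vinyl group in the vinyl member. It sits directly on C8, an atom whose bonds change, on both sides: on the nitrone carbon at the left, and on the ring carbon bonded to N9 and C3 at the right.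

Which member has the lower, that is the more negative, reaction energy is said only for differences above 1.0 kcal/mol; the reaction energies compared are electronic ones, for the gas phase; a reaction energy is, for both members, the difference between the separate, relaxed molecules of the two sides, left-hand side subtracted from right-hand side; the four numbers rest on the structures optimised at B3LYP-D3(BJ)/def2-SVP. At B3LYP/def2-SVP the ethyl member shows a reaction energy of -44.3 kcal/mol, the vinyl member one of -37.6 kcal/mol; the two differ by 6.7 kcal/mol, with the ethyl member the lower. The ethyl member has a reaction energy of -51.6 kcal/mol at B3LYP-D3(BJ)/def2-SVP, the vinyl member one of -44.1 kcal/mol; the two differ by 7.5 kcal/mol, with the ethyl member the lower. Run the vinyl member's reaction forwards and the ethyl member's backwards, on paper: the energy of that exchange is the vinyl member's reaction energy less the ethyl member's. Putting B3LYP-D3(BJ)/def2-SVP in place of B3LYP/def2-SVP shifts the ethyl member's reaction energy by -7.3 kcal/mol and the vinyl member's by -6.5 kcal/mol; with its sign, the difference is +6.7 kcal/mol before and +7.5 kcal/mol after the change, 0.8 kcal/mol apart. From 461 reactions of this class 482 pairs were formed and counted: 0.6 kcal/mol is the median size of a difference's change, 6.6 kcal/mol that of a reaction energy's shift; in eight pairs out of ten the change is 1.2 kcal/mol or less; ranking is possible at B3LYP/def2-SVP for 345 pairs: at B3LYP-D3(BJ)/def2-SVP the ranking comes out the same in 291, opposite in 1, too close to call in 53; the pairs counted for the class include this pair. Looking ahead to the next pair of this class, carry the difference at B3LYP/def2-SVP over unchanged; eight times out of ten the difference at B3LYP-D3(BJ)/def2-SVP lies within 1.2 kcal/mol of that; the ranking is kept in 291 of 345 ranked pairs; a difference changes by 0.6 kcal/mol in the median, a reaction energy on its own shifts by 6.6 kcal/mol: at least twice as much; whether either level is right in itself, these counts do not say. Carried over unchanged, this pair's difference would be off by 0.8 kcal/mol, within the 1.2 kcal/mol allowed; the ethyl member stays the lower member, at B3LYP/def2-SVP and at B3LYP-D3(BJ)/def2-SVP.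

How often such an estimate holds was counted on some computed cases of the class; for further cases it may hold less often.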